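`[H]/N=[CH:2]\[NH:5]/[C:6](C)=[CH:7]/O`

The bond to be made is C7-C2 and the bond to be broken is N5-C2, in the reaction `[H]/N=[CH:2]\[NH:5]/[C:6](C)=[CH:7]/O>>[H]/N=[CH:2]\[C@H:7](O)/[C:6](C)=[N:5]/[H]`. The bonds that change in this step: a carbon-carbon bond forms, a carbon-nitrogen bond breaks, a carbon-nitrogen single bond becomes a double bond and a carbon-carbon double bond becomes a single bond; the members of its class, steps that start from one molecule, drawn from two public data sets and recomputed here, share this pattern. In the steps of one class the same bonds change and the same ones share an atom; the members have at most 10 non-hydrogen atoms. The reactant is an open-chain molecule of seven non-hydrogen atoms. One end of its chain is an imine nitrogen, unlabelled, which carries a hydrogen and is double-bonded to C2. C2 carries one hydrogen and is also bonded to N5, a nitrogen with one hydrogen of its own, which places two nitrogens on C2. N5 is bonded to C6, which bears a methyl group and is double-bonded to C7. C7 carries one hydrogen and a hydroxyl group, and this end of the chain is an enol. At the saddle point the reacting atoms C2, N5, C6 and C7 form a ring of four atoms. N5-C2 breaks and C7-C2 forms in the same step. N5-C6 rises to a double bond and C6-C7 drops to a single bond. The product is again an open chain, now with two imine units joined through C7, a stereocentre bearing hydrogen, hydroxyl, C2 and C6, and N5 stands at the end of the chain as an imine nitrogen with its one hydrogen. Both barriers count from the minimum at the reactant end of the path, at B3LYP-D3(BJ)/def2-SVP in the gas phase, with geometries and harmonic frequencies of that level; in this class one molecule passes through the saddle point. At absolute zero the vibrations still hold energy, the zero-point energy; its change up to the saddle point corrects the electronic barrier. The electronic barrier of this step, 66.0 kcal/mol, becomes 63.2 kcal/mol with zero-point energy: the correction amounts to -2.8 kcal/mol. The class is counted over 194 steps: their median correction is -2.3 kcal/mol, and four in five of them fall between -3.1 kcal/mol and -1.6 kcal/mol; the step told here lies inside that range. For a further step of the class: its electronic barrier less 2.3 kcal/mol, margin 0.8 kcal/mol: enough in at least four of five counted steps. Checked on this step itself: 63.7 kcal/mol from the rule, 63.2 kcal/mol from the calculation, a distance of 0.5 kcal/mol, inside the margin.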